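`Br[C@@H:3]1[CH2:7][CH:4]=[N:6]1`

Bromine, on C3, is the one group other than hydrogen in the reaction as drawn, `Br[C@@H:3]1[CH2:7][CH:4]=[N:6]1>>Br/[CH:3]=[N:6]\[CH:4]=[CH2:7]`. The step drawn here, read from left to right, is a four-electron ring opening of a 1-azetine.

The reactant is a four-membered ring whose atoms run C3, C7, C4, N6 and back to C3. C3 is the saturated carbon joined to N6. It bears bromine and one hydrogen, and it is drawn as a stereocentre, its four neighbours being bromine, hydrogen, C7 and N6. C7 is a methylene group with two hydrogens, standing between C3 and C4. C4 carries one hydrogen and is joined to N6 by the one double bond of the ring. N6 carries neither hydrogen nor substituent; its two neighbours are the ring atoms C4 and C3. Every ring atom takes part in the change, and bromine is the only group beyond hydrogen on any of them. No atom is drawn with a formal charge on either side of the arrow.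

Four bonds change, all of them in the ring. One bond breaks: C7-C3, the single bond between the methylene carbon and the carbon that holds bromine. C7-C4 rises to a double bond. N6-C3 rises to a double bond. C4-N6 drops to a single bond. The carbon-bromine bond and the bonds to hydrogen stay as drawn. In the product the ring is gone and C3 has lost its stereocentre; the open chain has a carbon-nitrogen double bond at the bromine end and a carbon-carbon double bond at the methylene end.

Both barriers count from the reactant at its lowest located minimum, at B3LYP-D3(BJ)/def2-SVP, with geometries and harmonic frequencies of that level, as an ideal gas at 298.15 K and 1 atm; in this class one molecule passes through the saddle point. From electronic to Gibbs free energy a barrier adds three changes: zero-point energy, thermal enthalpy, and entropy times minus the temperature. 41.0 kcal/mol in electronic energy, 39.0 kcal/mol in free energy: a correction of -2.0 kcal/mol. By itself the entropy term is -0.1 kcal/mol: on one molecule's way to the saddle point, translation and nearly all rotation stay as they were. 329 reactions of the class are counted: their median correction is -1.6 kcal/mol, and four of five run from -2.4 kcal/mol to -1.1 kcal/mol; here it lies inside that range. Taking 1.6 kcal/mol off the electronic barrier of each of these reactions gave the one in free energy to within 0.8 kcal/mol in at least four cases in five: the margin to keep. What the median correction gives here, 39.4 kcal/mol, misses the computed 39.0 kcal/mol by 0.4 kcal/mol: inside the margin.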